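I start from the drawing: `COC[C:8]#[N+:6][CH-:2]/[CH:5]=[N:7]/C>>COC[c:8]1[n:7](C)[cH:5][cH:2][n:6]1`. C8 carries a methoxymethyl group and N7 carries a methyl group. C8 is joined to N6 by a triple bond, N6 is joined to C2, C2 to C5, and C5 to N7 by a double bond. N6 bears the formal plus charge and C2 the formal minus charge. C2 and C5 each carry one hydrogen. On the right both formal charges are gone and the open chain has become a five-membered ring. As drawn, from left to right, this step is a ring closure of a C-imidoyl nitrile ylide to an imidazole. One new bond is marked: C8-N7 forms. C8-N6 drops to a double bond, C5-N7 drops to a single bond, and C2-C5 rises to a double bond.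

Now I fix my ground. The saddle point and the minima on both sides were optimised at B3LYP-D3(BJ)/def2-SVP. Every other level is a single point on those structures. Two questions are open. How high is the barrier at each level? How far does each level stand from the level of the geometry?

Unless something else is named, an energy here is an electronic energy at B3LYP-D3(BJ)/def2-SVP in the gas phase and a barrier is counted from the reactant at its lowest located minimum. My reference is a barrier of 3.6 kcal/mol above the reactant at its lowest located minimum, in electronic energy at B3LYP-D3(BJ)/def2-SVP in the gas phase. For the whole step I note a reaction energy of -58.5 kcal/mol between the reactant and the product, each at its lowest located minimum, in electronic energy at B3LYP-D3(BJ)/def2-SVP in the gas phase.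

I keep the basis set and take B3LYP/def2-SVP. Here I find a barrier of 4.7 kcal/mol above the reactant at its lowest located minimum, in electronic energy at B3LYP/def2-SVP//B3LYP-D3(BJ)/def2-SVP in the gas phase. The step as a whole comes to a reaction energy of -57.0 kcal/mol between the reactant and the product, each at its lowest located minimum, in electronic energy at B3LYP/def2-SVP//B3LYP-D3(BJ)/def2-SVP in the gas phase. Going from B3LYP-D3(BJ)/def2-SVP to B3LYP/def2-SVP//B3LYP-D3(BJ)/def2-SVP, in electronic energy in the gas phase, raises the barrier, counted from the reactant at its lowest located minimum, by 1.1 kcal/mol.

Next I change the basis set alone. What happens at B3LYP-D3(BJ)/def2-TZVP? I get a barrier of 3.5 kcal/mol above the reactant at its lowest located minimum, in electronic energy at B3LYP-D3(BJ)/def2-TZVP//B3LYP-D3(BJ)/def2-SVP in the gas phase. The step as a whole stands at a reaction energy of -55.6 kcal/mol between the reactant and the product, each at its lowest located minimum, in electronic energy at B3LYP-D3(BJ)/def2-TZVP//B3LYP-D3(BJ)/def2-SVP in the gas phase. Going from B3LYP-D3(BJ)/def2-SVP to B3LYP-D3(BJ)/def2-TZVP//B3LYP-D3(BJ)/def2-SVP, in electronic energy in the gas phase, moves the barrier, counted from the reactant at its lowest located minimum, by 0.1 kcal/mol: the two values count as about the same.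

Two other functionals remain, each with that same basis set. I take M06-2X/def2-TZVP now. It yields a barrier of 4.1 kcal/mol above the reactant at its lowest located minimum, in electronic energy at M06-2X/def2-TZVP//B3LYP-D3(BJ)/def2-SVP in the gas phase. For the whole step I write down a reaction energy of -64.5 kcal/mol between the reactant and the product, each at its lowest located minimum, in electronic energy at M06-2X/def2-TZVP//B3LYP-D3(BJ)/def2-SVP in the gas phase. Going from B3LYP-D3(BJ)/def2-SVP to M06-2X/def2-TZVP//B3LYP-D3(BJ)/def2-SVP, in electronic energy in the gas phase, moves the barrier, counted from the reactant at its lowest located minimum, by 0.5 kcal/mol: the two values count as about the same.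

One last entry remains on my list. I find a barrier of 2.3 kcal/mol above the reactant at its lowest located minimum, in electronic energy at ωB97M-V/def2-TZVP//B3LYP-D3(BJ)/def2-SVP in the gas phase. The whole step comes to a reaction energy of -65.8 kcal/mol between the reactant and the product, each at its lowest located minimum, in electronic energy at ωB97M-V/def2-TZVP//B3LYP-D3(BJ)/def2-SVP in the gas phase. Going from B3LYP-D3(BJ)/def2-SVP to ωB97M-V/def2-TZVP//B3LYP-D3(BJ)/def2-SVP, in electronic energy in the gas phase, lowers the barrier, counted from the reactant at its lowest located minimum, by 1.3 kcal/mol.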